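The question is how high the barrier of the step `CC(C)C(=O)N[C@@H]1[C@H]2N(C[CH2:4]1)CCCC2.[O:7][N:6]1C(c2c(C1=O)cccc2)=O>>C(=O)(C(C)C)N[C@@H]1[C@H]2N(CCCC2)C[CH:4]1.c1ccc2c(c1)C([N:6]([OH:7])C2=O)=O` stands and how long the bonds C4-H4 and H4-O7 are at the saddle point.

The forecaster thought that the radical left at C4 would have no real stabilisation. It reasoned that neither nitrogen stood next to C4, so no lone pair could donate into the half-filled orbital. The forecaster saw the structures, the bonds that change, the method and what was asked, and no number. The forecaster judged the carbon-hydrogen bond to be a strong, ordinary secondary one. It thought the oxygen-hydrogen bond formed on the other partner would be considerably weaker, so the forecaster expected an endothermic step. The forecaster reasoned that the barrier would have to exceed that energy and would also carry the usual intrinsic cost of moving hydrogen between carbon and oxygen. The forecaster concluded that the transition state should be late and product-like. It pictured H4 moved past the middle between C4 and O7, with C4-H4 stretched and H4-O7 fairly short.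

This is a hydrogen atom transfer to the phthalimide N-oxyl radical. The drawing shows a fused bicyclic amine that carries an amide nitrogen on its five-membered ring. C4 gives up H4 to O7 of the phthalimide oxyl, which leaves a carbon radical on the substrate.

The energies come next. Gas-phase electronic energy is meant, measured from the two partners' complex. OrbMol v2 (a neural network potential) yielded both energies and geometries. The potential imitates ωB97M-V/def2-TZVPD. Each electronic energy holds a correction from a small network taught on similar steps at the potential's target DFT level.

The calculation assigns the step a 19.4 kcal/mol reaction energy, between the path's two minima, where the products stay together as one complex. The hydrogen transfer has a 27.3 kcal/mol barrier, and the blind guess of 20.5 kcal/mol for the barrier lay 6.8 kcal/mol too low. The barrier counts from a single arrangement and conformer of the partners, and a lower one may exist.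

Now for the geometry around the transferring hydrogen. For N6-O7 the three structures give N6-O7 at 1.25 Å at the path's reactant end, an N6-O7 distance of 1.33 Å at the saddle point and an N6-O7 distance of 1.36 Å in the path's last minimum. The substrate has C4-H4 at 1.09 Å at the path's reactant end. The optimised transition state has a C4-H4 length of 1.33 Å at the saddle, and the forecast of 1.33 Å for C4-H4 came out right to the printed digit. On the product side, the new bond shows an H4-O7 length of 0.98 Å at the product end. The saddle point has H4-O7 of length 1.20 Å in the transition state, and the guess of 1.18 Å for H4-O7 turned out 0.02 Å too short. Zero-point energy is missing from the electronic energies, while a hydrogen moves in this step.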